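I have one reaction on the page: `Clc1ccccc1[C:9]#[N+:6][O-:7].C[C:4]#[C:2]Br>>C[c:4]1[c:9](-c2ccccc2Cl)[n:6][o:7][c:2]1Br`. The forecaster pictured O7 and C9 as the two ends of a dipole that adds across the triple bond of the other molecule.

As drawn, from left to right, this step is a 1,3-dipolar cycloaddition of a nitrile oxide to an alkyne.

Partner A is `[O-:7][N+:6]#[C:9]c1ccccc1Cl`, which bears N6, O7 and C9, and partner B is `C[C:4]#[C:2]Br`, which bears C2 and C4. I read the drawing before anything else. C9 carries the ortho-chlorophenyl group. C4 carries the methyl group. C2 carries the bromine. In the drawn product C4, C9, N6, O7 and C2 make a ring of five atoms. C9-C4 is a new bond. O7-C2 is a new bond.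

Now the forecaster's line of thought, step by step. The forecaster reasoned that the linear dipole would need little bending. It expected the alkyne to distort only slightly as well. The forecaster concluded that the climb from the complex of the two partners should be easy. Next come the two new bonds. The forecaster argued that C9-C4 should be the shorter of the pair, since it would join the two softer, more polarizable ends. O7-C2, at the bromine-bearing carbon, should lag and stay long. Both distances should remain long, and the triple bonds should barely distort. The forecaster concluded that the transition state would be early.

Now the calculation. I start at the saddle point. It has a single imaginary frequency of 437i cm-1. The path has a single stage. Of the stretching of the two forming bonds in the imaginary mode, C9-C4 makes up 63%.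

I take the new bonds one at a time. At the carbon end of the dipole I find C9-C4 measuring 2.27 Å at the transition state.

The forecast of 2.18 Å for C9-C4 came out 0.09 Å too short, which counts as a hit.

At the oxygen end, the optimised structure has O7-C2 measuring 2.30 Å.

The forecast of 2.38 Å for O7-C2 came out 0.08 Å too long, which counts as a hit.

My yardstick for the pair is C9-C4 measuring 1.44 Å at the product end of the path, with O7-C2 measuring 1.34 Å.

How far have the bonds come? I need bond orders now, and the charges are IAO charges and the bond orders are of Wiberg's kind, in the IAO basis, at B3LYP-D3(BJ)/def2-SVP. The bond order of C9-C4 at the transition state, 0.24, and that of O7-C2, 0.20, are about the same. C9-C4 has covered 20% of the way to its product bond order at the transition state, and O7-C2 has covered 17% of the way to its product bond order. On average the two forming bonds stand at 19% of their change in bond order. C9-C4 and O7-C2 are about equally far along at the transition state. The bonds inside the partners show a bond order of 1.43 for N6-O7 at the transition state, a bond order of 2.09 for C9-N6 and a bond order of 2.51 for C4-C2.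

Where does all this put the saddle point on the path? The blind forecast that the transition state would be early holds: the saddle point is early.

Has charge moved between the molecules? Partner A carries a net charge of 0.01 e on partner A at the transition state, and partner B carries a net charge of -0.01 e on partner B at the transition state. At the oxygen end I note a charge of -0.34 e on O7 at the reactant end of the path, then a charge of -0.29 e on O7 at the transition state. The bromine-bearing carbon has a charge of -0.22 e on C2 at the reactant end of the path, then a charge of -0.17 e on C2 at the transition state.

Energies come now, and I fix one convention: unless the sentence names something else, read every energy as electronic energy at B3LYP-D3(BJ)/def2-TZVP on geometries from B3LYP-D3(BJ)/def2-SVP in the gas phase and every barrier as measured from the complex of the two partners. The frontier orbitals are my next stop. The gap from the HOMO of partner B to the LUMO of partner A at B3LYP-D3(BJ)/def2-SVP, 5.2 eV, is smaller than the gap from the HOMO of partner A to the LUMO of partner B at B3LYP-D3(BJ)/def2-SVP, 6.9 eV.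

What does it take to distort each partner? The electronic distortion energy of partner A at B3LYP-D3(BJ)/def2-SVP in the gas phase, 17.3 kcal/mol, is larger than that of partner B, 9.8 kcal/mol. Against that stands an electronic interaction energy of -13.8 kcal/mol between the two distorted partners at the transition state at B3LYP-D3(BJ)/def2-SVP in the gas phase.

I look at the far end of the path. The step ends with a reaction energy of -69.2 kcal/mol between the minima at the two ends of the path, in electronic energy at B3LYP-D3(BJ)/def2-TZVP//B3LYP-D3(BJ)/def2-SVP in the gas phase.

Last comes the climb itself. I take one figure as a marker: a barrier that comes to 13.4 kcal/mol above the separated molecules, in electronic energy at B3LYP-D3(BJ)/def2-SVP in the gas phase. The figure I am after is a barrier that comes to 21.4 kcal/mol above the complex of the two partners, in electronic energy at B3LYP-D3(BJ)/def2-TZVP//B3LYP-D3(BJ)/def2-SVP in the gas phase.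

The blind forecast of 15.5 kcal/mol for the barrier in electronic energy above the complex of the two partners at B3LYP-D3(BJ)/def2-TZVP//B3LYP-D3(BJ)/def2-SVP in the gas phase came out 5.9 kcal/mol too low. With the geometries unchanged, a better level, ωB97M-V/def2-TZVP, gives this step a reaction energy of -80.0 kcal/mol.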